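Notes to self on a pair of ring openings. Start with what is drawn. The methyl member is `C[C@@H:7]1[O:4][CH2:2][CH2:3]1`, a ring of four atoms built from O4, C2, C3 and C7, with a methyl group on C7. The hydroxymethyl member is `OC[C@@H:7]1[O:4][CH2:2][CH2:3]1`, the same ring with a hydroxymethyl group on C7 in place of the methyl group. The reaction of the methyl member is `C[C@@H:7]1[O:4][CH2:2][CH2:3]1>>C[CH:7]=[O:4].[CH2:2]=[CH2:3]`. C7-C3 breaks and C2-O4 breaks. C3-C2 rises to a double bond and C7-O4 rises to a double bond, which gives ethylene and an aldehyde. The varied group therefore sits directly on a reacting atom, C7, which is an end of C7-C3 and an end of C7-O4. The extra hydroxyl oxygen is one carbon away from C7.

What would one say from the structures alone? The forecaster pictured the carbon-carbon bond at C7 stretching early, so that C7 would take on radical or cationic character. The forecaster reasoned that a methyl group would support such a centre, while the oxygen of the hydroxymethyl group would pull electron density away from it. The forecaster thought the hydroxyl group could also fold back toward the ring oxygen, and that this contact would help the closed reactant at least as much as the transition structure. The forecaster expected both effects to point the same way, so the methyl member should have the lower barrier, and the difference should be small.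

Convention for everything below: energies are given in electronic energy at ωB97M-V/def2-TZVP//B3LYP-D3(BJ)/def2-SVP in the gas phase, unless something else is named, and a barrier is counted from the minimum at the reactant end of the path. On which member comes out below the other: the blind forecast that the methyl member would have the lower barrier does not hold: the barrier in electronic energy above the minimum at the reactant end of the path at ωB97M-V/def2-TZVP//B3LYP-D3(BJ)/def2-SVP in the gas phase for the hydroxymethyl member, 64.6 kcal/mol, is lower than that for the methyl member, 66.2 kcal/mol. The blind forecast of 2.0 kcal/mol for the gap by which the methyl member would lie below the other, both barriers taken in electronic energy above the minimum at the reactant end of the path at ωB97M-V/def2-TZVP//B3LYP-D3(BJ)/def2-SVP in the gas phase, came out 3.6 kcal/mol too large. Stated from one member to the other, the barrier in electronic energy above the minimum at the reactant end of the path at ωB97M-V/def2-TZVP//B3LYP-D3(BJ)/def2-SVP in the gas phase of the hydroxymethyl member lies 1.6 kcal/mol below that of the methyl member.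

Now the two transition states, where in both members the reacting atoms form a ring of four atoms. A definition is needed here: by bond order is meant the Wiberg bond order in the IAO basis, at B3LYP-D3(BJ)/def2-SVP. The group stands on C7. The bond to ask about at that atom is C7-C3, and the answer covers the average as well: the two members are about the same in the mean share of their change in bond order that the two breaking bonds have made and the share of its change in bond order that C7-C3 has made, all at the transition state. Within the methyl member, C2-O4 and C7-C3 are about equally far along at the transition state of the methyl member. Next comes the other breaking bond, C2-O4, across the ring from the substituent: the share of its change in bond order that C2-O4 has made at the transition state of the hydroxymethyl member, 68%, is larger than that at the transition state of the methyl member, 60%. How evenly do the four bonds change? In the calculation, the synchronicity at the transition state of the methyl member, 0.97, is larger than that at the transition state of the hydroxymethyl member, 0.87. Where does the step end? For the products, the reaction energy in electronic energy between the minima at the two ends of the path at ωB97M-V/def2-TZVP//B3LYP-D3(BJ)/def2-SVP in the gas phase for the methyl member, 6.6 kcal/mol, and that for the hydroxymethyl member, 7.3 kcal/mol, are about the same. A check at the level of the geometries themselves: the methyl member has a 64.6 kcal/mol barrier in electronic energy above the minimum at the reactant end of the path at B3LYP-D3(BJ)/def2-SVP in the gas phase for the methyl member. The hydroxymethyl member has a 63.7 kcal/mol barrier in electronic energy above the minimum at the reactant end of the path at B3LYP-D3(BJ)/def2-SVP in the gas phase for the hydroxymethyl member.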